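`Brc1ccc([C:9]2=[CH:6][C@H:4]([SiH3:2])[CH:1]=[CH:7]2)cc1`

Notes to self: read the drawing before anything else. The silyl group sits on C4, a ring carbon that also carries one hydrogen, and the bromoaryl group sits on C9. C6 stands between C4 and C9, doubly bonded to C9. On the other side of C4 is C1, doubly bonded to C7, and C7 closes back to C9. The ring is a five-membered carbon ring.

The step as drawn: `Brc1ccc([C:9]2=[CH:6][C@H:4]([SiH3:2])[CH:1]=[CH:7]2)cc1>>Brc1ccc([C:9]2=[CH:7][C@@H:1]([SiH3:2])[CH:4]=[CH:6]2)cc1`

Reading across the arrow, the bromoaryl group stays on C9 and the silyl group ends up on C1. Si2-C4 breaks and Si2-C1 forms. C4-C6 rises to a double bond, and so does C7-C9. C1-C7 drops to a single bond, and so does C9-C6.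

As drawn, from left to right, this step is a [1,5]-sigmatropic shift of a silyl group around a cyclopentadiene ring.

From the structures one would expect the silicon to slide from one ring carbon to the other. The forecaster reasoned that a large, polarizable silicon could bridge two carbons. The two bonds to silicon should then change in concert, with the silicon roughly equidistant from both carbons at the top. The forecaster judged the two ends nearly degenerate, so the transition state should sit midway between them. The path would run in one smooth stage with no intermediate. The forecaster guessed the barrier from the range it assigned to silyl migrations on cyclopentadienyl rings.

Now the path, starting from the end with silicon on C4. The level is B3LYP-D3(BJ)/def2-SVP in the gas phase and the energies are given in electronic energy, unless something else is named; a barrier is counted from the minimum at the reactant end of the path. Bond orders are Wiberg bond orders in the IAO basis.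

Watch Si2-C1 and Si2-C4 here: at 27% of the stretch of the path in which the bonds change the electronic energy at B3LYP-D3(BJ)/def2-SVP in the gas phase is 8.5 kcal/mol above the minimum at the reactant end of the path, with Si2-C1 at 2.38 Å (bond order 0.16), Si2-C4 at 1.99 Å (0.70).

Where does the transition state lie? The transition state lies at 50% of the stretch of the path in which the bonds change. The blind forecast that the transition state would be central holds: judged by how far the bond changes have come, the transition state is central.

At that saddle the calculation finds a barrier of 14.2 kcal/mol in electronic energy above the minimum at the reactant end of the path at B3LYP-D3(BJ)/def2-SVP in the gas phase. Next to it stands a barrier of 12.7 kcal/mol in electronic energy above the minimum at the reactant end of the path at ωB97M-V/def2-TZVP//B3LYP-D3(BJ)/def2-SVP in the gas phase. The blind forecast of 15.0 kcal/mol for the barrier in electronic energy above the minimum at the reactant end of the path at B3LYP-D3(BJ)/def2-SVP in the gas phase was 0.8 kcal/mol too high, which counts as a hit.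

As to the sequence, the blind forecast that the two bonds would change together along the path is left without a verdict here.

Same two bonds again, Si2-C1 and Si2-C4: at 77% of the stretch of the path in which the bonds change the electronic energy at B3LYP-D3(BJ)/def2-SVP in the gas phase is 7.4 kcal/mol above the minimum at the reactant end of the path, with Si2-C1 at 1.98 Å (bond order 0.71), Si2-C4 at 2.41 Å (0.14).

The point at 77% of that stretch is not the path's end: its energy stands 7.5 kcal/mol above the minimum at the product end of the path. The calculation gives a reaction energy in electronic energy between the minima at the two ends of the path at B3LYP-D3(BJ)/def2-SVP in the gas phase that comes to -0.1 kcal/mol.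

How many stages does the path have? The blind forecast that the path would run in one stage holds: the path has a single stage.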